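The forecaster saw the structures and the bonds that change, and it saw no number of the calculation. The step as drawn runs `C/[CH:4]=[CH:3]/[CH2:6][O:9]/[CH:1]=[CH:5]\c1cccc(C(F)(F)F)c1>>C[C@@H:4]([CH:3]=[CH2:6])[C@@H:5](c1cccc(C(F)(F)F)c1)[CH:1]=[O:9]`.

As drawn, from left to right, this step is a Claisen-type [3,3]-sigmatropic rearrangement of an allyl vinyl or allyl aryl ether, sulfide or amine.

What do the drawn structures hold? A chain of six atoms runs C4, C3, C6, O9, C1, C5. C4 bears a methyl group, and C5 bears an aryl ring with a trifluoromethyl group at its meta position. C5-C4 forms and O9-C6 breaks in the same step. C1-O9 rises to a double bond, and so does C6-C3, while C5-C1 and C3-C4 each drop to a single bond. C1 ends as the aldehyde carbon and C6 as a methylene end. The reacting atoms form a ring of six atoms, laid out as a boat at the transition state.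

What should this cost, and what should the transition state look like? The forecaster reasoned that the methyl group and the aryl ring would each stabilise partial radical or cationic character on their carbons. The forecaster concluded that the transition state should be dissociative, with C5-C4 still long and O9-C6 already stretched. Giving up part of the aryl conjugation at C5 should cost some energy, and the electron-poor ring should also help delocalise negative character. The forecaster judged the net effect of the ring on the barrier to be small. The boat should add a penalty of its own from eclipsing and from poorer overlap across the ring. The forecaster expected the boat to cost noticeably more than the chair. The forecaster guessed a figure for the barrier and a length for each of the two bonds. The forecaster reasoned that the two bond changes would be balanced, and that the transition state would be central.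

How far apart are the atoms of the two bonds? The finished new bond comes to a C5-C4 distance of 1.56 Å at the product end of the path. The transition state has a C5-C4 distance of 2.58 Å at the transition state. The forecast of 2.35 Å for C5-C4 came out 0.23 Å too short. The bond that breaks starts from an O9-C6 distance of 1.43 Å at the reactant end of the path. The optimised structure places these two atoms at an O9-C6 distance of 2.15 Å at the transition state, and the forecast of 1.95 Å for O9-C6 came out 0.20 Å too short.

Now the bonding. By bond order is meant the Wiberg bond order in the IAO basis, by charge the IAO charge, at B3LYP-D3(BJ)/def2-SVP. With that settled, how far has each bond come? The transition state carries a bond order of 0.22 for C5-C4 at the transition state and a bond order of 0.27 for O9-C6. C5-C4 has covered 23% of the way to its product bond order, and O9-C6 has covered 71% of the way to its product bond order. Along the chain, the same structure has a bond order of 1.49 for C1-O9 and a bond order of 1.47 for C6-C3. The remaining two bonds of the chain show a bond order of 1.41 for C5-C1 and a bond order of 1.49 for C3-C4. On average the two forming and breaking bonds stand at 47% of their change in bond order. For the pair, the calculation reports a synchronicity of 0.49 at the transition state. Along the path C5-C4 lags behind O9-C6. The two bond changes thus came out less balanced than the forecaster guessed. On the place of the transition state along the path, the blind forecast that the transition state would be central holds: the saddle point is central.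

What moves in the crossing itself? The structure has a single imaginary frequency of 279i cm-1. Of the stretching of the two forming and breaking bonds in the imaginary mode, C5-C4 makes up 36%. The path has a single stage.

What of the charges on the atoms of the breaking bond? The oxygen end has O9 with a charge of -0.33 e at the reactant end of the path, set beside O9 with a charge of -0.45 e at the transition state. The carbon end has C6 with a charge of -0.04 e at the reactant end of the path, set beside C6 with a charge of -0.14 e at the transition state.

How high is the climb, and where does the step end? What follows is electronic energy at ωB97M-V/def2-TZVP on geometries from B3LYP-D3(BJ)/def2-SVP in the gas phase wherever nothing else is named, with each barrier counted from the reactant at its lowest located minimum. The step as a whole comes to a -13.1 kcal/mol reaction energy in electronic energy between the separate, relaxed molecules of the two sides at ωB97M-V/def2-TZVP//B3LYP-D3(BJ)/def2-SVP in the gas phase. The climb itself is a barrier in electronic energy above the reactant at its lowest located minimum at ωB97M-V/def2-TZVP//B3LYP-D3(BJ)/def2-SVP in the gas phase that comes to 34.7 kcal/mol. The blind forecast of 32.0 kcal/mol for the barrier in electronic energy above the reactant at its lowest located minimum at ωB97M-V/def2-TZVP//B3LYP-D3(BJ)/def2-SVP in the gas phase came out 2.7 kcal/mol too low.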